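The drawn structures come first: `c1(/C=C/[C:2]#[CH:3])c(N)cc(nc1OCC)C(=O)NCc1ccc(S(C)(=O)=O)cc1.c1(C[N:6]=[N+:8]=[N-:5])ccc(F)cc1>>c1cc(S(=O)(C)=O)ccc1CNC(=O)c1cc(N)c(/C=C/[c:2]2[cH:3][n:6]([n:8][n:5]2)Cc2ccc(F)cc2)c(OCC)n1`. The substrate ends in a terminal alkyne, C3-C2, in which C3 bears hydrogen and C2 bears the alkene arm. That arm joins a pyridine ring, which also carries an ethoxy group, an amino group and an amide side chain. The fluorobenzyl azide has its benzyl carbon on N6, with N8 at the centre of the azide chain and N5 at its terminus. The product holds a five-membered ring made of three nitrogens and two carbons. C3-N6 and C2-N5 are the new bonds of that ring.

As drawn, the step is a cycloaddition of an azide to a terminal alkyne that gives the 1,4-triazole.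

The forecaster was shown the structures, the bonds that change, the method and what was asked, and no number. The forecaster reasoned that the barrier would come mainly from distortion, with the azide bending and the alkyne giving up its linearity. It expected early orbital interaction to repay that cost only in part. The forecaster judged that simple alkyl azides and simple alkynes would serve as its reference for the height. The forecaster reasoned that conjugation of the alkyne through the alkene to the aminopyridine ring would slightly narrow the frontier gap and would stabilise developing character at C2. It also reasoned that the two large partners might gain some dispersion attraction at the transition state. The forecaster concluded that these effects should bring the barrier under its reference.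

For the two forming bonds, the forecaster reasoned that the terminal carbon C3 would be easy to approach. It expected the conjugated arm to stabilise charge and spin on C2, and it thought that bonding at C3 would run ahead. It also expected N5 to stay further from the internal carbon C2. The forecaster concluded that C3-N6 should be the shorter forming bond and C2-N5 the longer one.

Both energies and geometries stem from the neural network potential OrbMol v2. The potential aims to copy ωB97M-V with def2-TZVPD. Geometries and energies both carry a correction from a small network taught on like steps at the potential's target DFT level. The measure is gas-phase electronic energy, from the separate molecules.

The energy balance of the drawn step is a -74.8 kcal/mol reaction energy between the isolated, relaxed molecules of the two sides. For the height of the saddle point the computation finds a barrier that comes to 19.9 kcal/mol. The blind forecast of 18.0 kcal/mol for the barrier lies 1.9 kcal/mol under the calculated value. The path was traced from a single initial conformer.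

The bonds themselves are the next question. GFN2-xTB gave both the charges and the Wiberg bond orders. The forming bonds carry a C3-N6 bond order of 0.28 at the saddle and a C2-N5 bond order of 0.24. Between the alkyne carbons the calculation reports a C3-C2 bond order of 2.51. The azide chain has an N6-N8 bond order of 1.45 and an N8-N5 bond order of 2.10.

The closed ring provides the reference for the distances, with C3-N6 measuring 1.35 Å at the product end of the path and C2-N5 measuring 1.36 Å at the path's end. The saddle point has a C3-N6 distance of 2.08 Å. The forecast of 2.12 Å for C3-N6 is 0.04 Å longer than the calculated value. Its partner bond shows C2-N5 of length 2.21 Å in the transition state. The forecast of 2.25 Å for C2-N5 is 0.04 Å longer than the calculated value.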